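The drawing holds the substrate, the cyclohexyl azide and one product: `N12C([C@H]([C@H]1SCC(=C2C(NC[C:5]#[CH:9])=O)C)NC(COc1ccccc1)=O)=O.C1C(CCCC1)[N:4]=[N+:1]=[N-:7]>>C(COc1ccccc1)(=O)N[C@@H]1C(N2[C@@H]1SCC(=C2C(=O)NC[c:5]1[n:7][n:1][n:4](C2CCCCC2)[cH:9]1)C)=O`

In the substrate a methylene group joins the side-chain amide nitrogen to C5, and C5 is triple-bonded to the terminal carbon C9, which carries a hydrogen. That amide is attached to a six-membered ring holding sulfur and nitrogen. This ring is fused to a four-membered lactam ring, which carries a phenoxyacetamide group. In the azide, N4 is bonded to the cyclohexyl ring, N1 is the central nitrogen with the formal positive charge, and N7 is the terminal nitrogen with the formal negative charge. In the product, C9-N4 and C5-N7 are new bonds, and C5, C9, N4, N1 and N7 make up the triazole ring. C9 keeps its hydrogen, C5 keeps the methylene group and N4 keeps the cyclohexyl ring.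

As drawn, the step is a cycloaddition of an azide to a terminal alkyne that gives the 1,4-triazole.

How high should the barrier be, before any number is known? The forecaster was given the drawings, the changing bonds, the method and the questions, and no number. The forecaster reasoned that the methylene group would keep the amide from conjugating with the alkyne. It thought the alkyne would then be essentially unactivated. It argued that the azide and the alkyne would both have to bend before much bonding was repaid. It concluded that this bending would be what the barrier pays for. The forecaster also reasoned that a weak attraction between the partners would add to the climb.

What should the forming bonds look like at the saddle point? The forecaster reasoned that N7 would approach C5 closely with no substituent of its own. It expected N4 to come in less close to C9 with the cyclohexyl group bent away. The forecaster concluded that C5-N7 would be the shorter forming bond and that C9-N4 would be the longer one.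

How high is the barrier in the calculation? Behind energies and structures stands the neural network potential OrbMol v2. The potential approximates ωB97M-V/def2-TZVPD. Energies and geometries both include a correction from a small network trained on related steps at the potential's target DFT level. The zero is the complex of the two partners, in gas-phase electronic energy. For this step the calculation comes to a barrier of 21.9 kcal/mol. The blind guess of 23.0 kcal/mol for the barrier lies 1.1 kcal/mol over the calculated value. The step as a whole has an energy of reaction of -73.2 kcal/mol between the minima at either end. The barrier counts from one conformer and arrangement of the partners, and a lower one may exist.

How much bonding is there at the saddle point? Wiberg bond orders and charges were computed with GFN2-xTB. The new bonds show a bond order of 0.26 for C9-N4 at the saddle and a bond order of 0.25 for C5-N7. The bonds of the alkyne and the azide show a bond order of 2.59 for C9-C5, a bond order of 1.47 for N4-N1 and a bond order of 2.09 for N1-N7.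

How long are the new bonds? The triazole ring of the product has C9-N4 measuring 1.35 Å at the path's product end and a C5-N7 distance of 1.36 Å at the product end of the path. Next comes a C9-N4 distance of 2.13 Å at the transition state. The guess of 2.22 Å for C9-N4 is 0.09 Å longer than the calculated value. The other new bond shows C5-N7 of length 2.17 Å at the saddle. The forecast of 2.08 Å for C5-N7 is 0.09 Å shorter than the calculated value.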